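Notes for later. Start with `C[Si](C)(C)O[C:4](=[CH2:7])[O:8][CH2:1]/[CH:5]=[CH:6]/C=O` and read the groups off it. C7 is a bare methylene end, double-bonded to C4. C4 carries two oxygens: the one of the trimethylsilyloxy group, and O8. O8 links C4 to C1, a methylene carbon. C1 is bonded to C5, C5 is double-bonded to C6 with the trans geometry drawn, and C6 holds the formyl group. The substituents on the reacting atoms are the silyloxy group on C4 and the formyl group on C6; C7, C1 and C5 carry hydrogens alone.

The reaction as drawn: `C[Si](C)(C)O[C:4](=[CH2:7])[O:8][CH2:1]/[CH:5]=[CH:6]/C=O>>C[Si](C)(C)O[C:4]([CH2:7][C@H:6](C=O)[CH:5]=[CH2:1])=[O:8]`. C7-C6 forms and O8-C1 breaks. Around them, C4-O8 rises to a double bond, C1-C5 rises to a double bond, C7-C4 drops to a single bond and C5-C6 drops to a single bond. Walk along C7, C4, O8, C1, C5, C6 and the reacting atoms make a ring of six atoms.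

Now the fork. Both paths make and break exactly those bonds. What tells them apart is the name: boat for one, chair for the other, each of them with the formyl group turned s-trans to the C5-C6 double bond. The boat path ends in `[CH2:1]=[CH:5][C@@H:6](C=O)[CH2:7][C:4](=[O:8])O[Si](C)(C)C` and the chair path in `[CH2:1]=[CH:5][C@H:6](C=O)[CH2:7][C:4](=[O:8])O[Si](C)(C)C`. Those two drawings carry the same four groups on C6 and are mirror images, but the hand drawn is arbitrary: each path gives both enantiomers from the achiral reactant.

The forecaster expected that the chair path would have the lower barrier. It reasoned that a chair would stagger the forming and breaking bonds and that a boat would eclipse them. The forecaster argued that the silyloxy group on C4 would count alike in both shapes. The forecaster judged that the formyl group would suffer little in the chair and would come closer to the silyloxy side in the boat. The forecaster reasoned that the formyl group should speed bond formation at C6 equally on both paths, since the same bond would form on each. The forecaster expected that the gap would be smaller than for fully substituted systems, because the array would carry few substituents. The forecaster guessed a figure for that gap from these points.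

The setting, unless another is named: electronic energy, ωB97M-V/def2-TZVP//B3LYP-D3(BJ)/def2-SVP, the gas phase, with a barrier measured from the reactant at its lowest located minimum. On the ordering of the two barriers, the blind forecast that the chair path would have the lower barrier holds: the barrier in electronic energy above the reactant at its lowest located minimum at ωB97M-V/def2-TZVP//B3LYP-D3(BJ)/def2-SVP in the gas phase on the boat path, 28.0 kcal/mol, is higher than that on the chair path, 25.6 kcal/mol. The blind forecast of 3.5 kcal/mol for the gap by which the chair path would lie below the other, both barriers taken in electronic energy above the reactant at its lowest located minimum at ωB97M-V/def2-TZVP//B3LYP-D3(BJ)/def2-SVP in the gas phase, came out 1.1 kcal/mol too large, which counts as a hit.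

The chair path is favoured over the boat path, of the paths computed, and the barrier in electronic energy above the reactant at its lowest located minimum at ωB97M-V/def2-TZVP//B3LYP-D3(BJ)/def2-SVP in the gas phase of the chair path lies 2.4 kcal/mol below that of the boat path.

Now to the saddle points, where the same two bonds are on the move on each path. The bond orders are of Wiberg's kind, in the IAO basis, at B3LYP-D3(BJ)/def2-SVP. The transition state is early in both paths. Set side by side, the two paths are about the same in the mean share of their change in bond order that the two forming and breaking bonds have made, the share of its change in bond order that C7-C6 has made and the share of its change in bond order that O8-C1 has made, all at the transition state.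

Inside each saddle point, the next thing to ask is how the two drawn bonds stand against each other. Taking the boat path, O8-C1 is further along than C7-C6 at the boat transition state. Turning to the other path, at the chair transition state, O8-C1 is further along than C7-C6.

What about the synchronicity of the two saddle points? The synchronicity at the boat transition state, 0.59, is smaller than that at the chair transition state, 0.67.

Then the other end of both paths, the two products: the reaction energy in electronic energy between the reactant and the product, each at its lowest located minimum at ωB97M-V/def2-TZVP//B3LYP-D3(BJ)/def2-SVP in the gas phase on the boat path, -32.5 kcal/mol, and that on the chair path, -32.5 kcal/mol, are about the same.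

Last note to self, on the pair of barriers from the method used for the geometries: the barrier in electronic energy above the reactant at its lowest located minimum at B3LYP-D3(BJ)/def2-SVP in the gas phase on the chair path, 21.5 kcal/mol, is lower than that on the boat path, 23.1 kcal/mol.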